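`N[C:5](N)=[N:2][C@@H:7](O)[NH2:1]`

Two bonds carry this rearrangement: C5-N1 forms and C7-N1 breaks. In the starting structure `N[C:5](N)=[N:2][C@@H:7](O)[NH2:1]` the amino nitrogen N1 stands on C7, the carbon that also bears the hydroxyl group and one hydrogen. C7 is joined through N2 to C5, and C5 holds two further amino groups. In the product `N[C:5](N)(/[N:2]=[CH:7]\O)[NH2:1]` the same nitrogen N1 stands on C5, which now bears three amino groups. The amino group has thus passed from one neighbour of N2 to the other. As drawn, C5-N2 drops to a single bond, while C7-N2 rises to a double bond. At the saddle point the reacting atoms N1, C5, N2 and C7 form a ring of four atoms.

The saddle point and the minima on both sides of it were optimised at B3LYP-D3(BJ)/def2-SVP in the gas phase; every other level discussed below enters as a single point on those structures. What remains open is a matter of numbers. How high does the saddle point of this amino shift lie above the starting minimum? By how much does that height differ when the energy is taken at another level?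

The convention has to be fixed ahead of any energy: the level is B3LYP-D3(BJ)/def2-SVP in the gas phase and the energies are given in electronic energy, unless something else is named; a barrier is counted from the minimum at the reactant end of the path.

The shifts come ahead of the barriers themselves, one level at a time. For the amino shift from C7 to C5, going from B3LYP-D3(BJ)/def2-SVP to M06-2X/def2-TZVP//B3LYP-D3(BJ)/def2-SVP, in electronic energy in the gas phase, moves the barrier, counted from the minimum at the reactant end of the path, by 0.4 kcal/mol, which counts as about the same. For the second of the single-point levels, going from B3LYP-D3(BJ)/def2-SVP to ωB97M-V/def2-TZVP//B3LYP-D3(BJ)/def2-SVP, in electronic energy in the gas phase, lowers the barrier, counted from the minimum at the reactant end of the path, by 1.4 kcal/mol.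

The absolute values can now be set side by side in the same order of levels: with the saddle point and the minima on both sides kept as optimised at B3LYP-D3(BJ)/def2-SVP, the barrier in electronic energy above the minimum at the reactant end of the path in the gas phase comes to 65.7 kcal/mol at B3LYP-D3(BJ)/def2-SVP, 66.1 kcal/mol at M06-2X/def2-TZVP and 64.3 kcal/mol at ωB97M-V/def2-TZVP.

The energy difference between `NC(N)=N[C@H](N)O` and `NC(N)(N)/N=C\O` is a separate quantity and is treated apart from the barrier. At the level of the geometries the calculation finds a reaction energy in electronic energy between the minima at the two ends of the path at B3LYP-D3(BJ)/def2-SVP in the gas phase that comes to 17.7 kcal/mol. The single points on the two minima then yield a reaction energy in electronic energy between the minima at the two ends of the path at M06-2X/def2-TZVP//B3LYP-D3(BJ)/def2-SVP in the gas phase that comes to 16.5 kcal/mol. For the remaining level the computed result is a reaction energy in electronic energy between the minima at the two ends of the path at ωB97M-V/def2-TZVP//B3LYP-D3(BJ)/def2-SVP in the gas phase that comes to 16.2 kcal/mol.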